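Which groups sit on and next to the reacting atoms in `COC(=O)[C:5]1=[C:2](c2ccc(C#N)cc2)[CH2:9][S:4](=O)(=O)[CH2:1]1>>COC(=O)[C:5]([C:2](c1ccc(C#N)cc1)=[CH2:9])=[CH2:1].O=[S:4]=O`?

The step drawn here, read from left to right, is a cheletropic loss of sulfur dioxide from a 3-sulfolene to a diene.

The reactant has one ring of five members, running C1, C5, C2, C9, S4 and back to C1. S4 is the sulfur of a sulfone group: it bears two oxygen atoms, each by a double bond, and it is bonded in the ring to C1 and C9. These two carbons are methylene carbons, each with two hydrogens. C5 and C2 share the one carbon-carbon double bond of the ring and carry no hydrogen. C5 bears the methyl ester group, attached through the carbonyl carbon of the ester. C2 bears a phenyl ring with a cyano group para to the point of attachment. C1 is therefore the methylene next to the ester-bearing carbon, and C9 the methylene next to the aryl-bearing carbon.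

Which bonds change? Both bonds from the ring carbons to sulfur are lost: C9-S4 breaks and C1-S4 breaks. The three remaining changes lie in the carbon chain C1, C5, C2, C9, where each pair of neighbours is already bonded. C9-C2 rises to a double bond, C5-C1 rises to a double bond, and C2-C5 drops to a single bond.

What comes out of the ring? S4 leaves with its two oxygen atoms as sulfur dioxide, `O=S=O`. The organic product is the open-chain `[CH2:1]=[C:5]([C:2](=[CH2:9])c1ccc(C#N)cc1)C(=O)OC`, and what is new in it is a pair of terminal methylene ends, C1 and C9, on a chain with the ester on C5 and the aryl group on C2.

Gas phase, electronic energies, barriers from the reactant at its lowest located minimum; the geometries come from B3LYP-D3(BJ)/def2-SVP.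

This step's barrier is 21.2 kcal/mol at B3LYP/def2-SVP and 19.6 kcal/mol at B3LYP-D3(BJ)/def2-SVP: it moves by -1.6 kcal/mol. Eight of ten of the 477 steps of its class computed alike show a move between -1.0 kcal/mol and +1.1 kcal/mol, with a median of 0.0 kcal/mol: this step lies under the lower end of that span. A small median move, 0.0 kcal/mol: on a next step of this class computed alike allow for 1.1 kcal/mol around the barrier at B3LYP/def2-SVP with the median added: so near the sum came to the barrier at B3LYP-D3(BJ)/def2-SVP in eight of ten or more of these steps. For this step the sum did not come within the allowance: 21.2 kcal/mol, 1.6 kcal/mol from its barrier at B3LYP-D3(BJ)/def2-SVP. B3LYP-D3(BJ)/def2-SVP puts this step's barrier too low: on the same geometries ωB97M-V/def2-TZVP gives 33.4 kcal/mol.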